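`CCC[CH2:8][OH:5].C[C@@H](C(F)(F)F)[CH:3]=[O:6]`

In the left-hand alcohol, C8 carries a propyl chain, the hydroxyl oxygen O5 and, among its hydrogens, H8, while O5 carries H5. In the aldehyde partner, C3 is double-bonded to O6, and the carbon next to C3 bears a methyl group and the trifluoromethyl group. The reaction as drawn is `CCC[CH2:8][OH:5].C[C@@H](C(F)(F)F)[CH:3]=[O:6]>>CCC[CH:8]=[O:5].C[C@@H](C(F)(F)F)[CH2:3][OH:6]`. The step drawn here, read from left to right, is an uncatalysed transfer of two hydrogens from an alcohol to a carbonyl group. H8-C8 breaks and H8-C3 forms, O5-H5 breaks and H5-O6 forms, C8-O5 rises to a double bond and C3-O6 drops to a single bond.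

The first question is how high the barrier of this step stands. The forecaster reasoned that the step should be costly because two bonds to hydrogen would have to be partly broken at once. It argued that the cyclic geometry would be compressed. The forecaster thought the trifluoromethyl group should make C3 a better acceptor of H8. It reasoned that the barrier would sit somewhat below that of a plain alkyl pair. For the energy of reaction, the forecaster argued that a carbonyl group beside the fluorinated carbon would be destabilized relative to its alcohol form. It concluded that the gain would be slight with the group one carbon removed from C3, and that the step would run mildly downhill.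

The setting, unless another is named: electronic energy, ωB97M-V/def2-TZVP//B3LYP-D3(BJ)/def2-SVP, the gas phase, with a barrier measured from the separated molecules. The calculation gives a barrier that comes to 24.6 kcal/mol above the separated molecules, in electronic energy at ωB97M-V/def2-TZVP//B3LYP-D3(BJ)/def2-SVP in the gas phase. The blind forecast of 38.0 kcal/mol for the barrier in electronic energy above the separated molecules at ωB97M-V/def2-TZVP//B3LYP-D3(BJ)/def2-SVP in the gas phase turned out 13.4 kcal/mol too high.

The quoted barrier depends on the kind of energy. The first correction brings a barrier that comes to 22.0 kcal/mol above the separated molecules, in electronic energy with zero-point energy at ωB97M-V/def2-TZVP//B3LYP-D3(BJ)/def2-SVP in the gas phase. Next comes a barrier that comes to 21.3 kcal/mol above the separated molecules, in enthalpy at ωB97M-V/def2-TZVP//B3LYP-D3(BJ)/def2-SVP in the gas phase. Harmonic free energy yields a barrier that comes to 34.7 kcal/mol above the separated molecules, in free energy (harmonic, 1 atm) at ωB97M-V/def2-TZVP//B3LYP-D3(BJ)/def2-SVP in the gas phase. In the treatment of low modes after Grimme, the entropy of each vibration lies between that of a harmonic oscillator and that of a free rotor, closer to the rotor the softer the vibration, while zero-point energy and enthalpy stay harmonic. That treatment, at the molar standard state, yields a barrier that comes to 33.9 kcal/mol above the separated molecules, in free energy (low modes after Grimme, 1 M) at ωB97M-V/def2-TZVP//B3LYP-D3(BJ)/def2-SVP in the gas phase.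

The level of theory is the next variable, on unchanged geometries. On the geometries optimised at B3LYP-D3(BJ)/def2-SVP, the saddle point's and those of the minima on both sides, the barrier in electronic energy above the separated molecules in the gas phase comes to 15.8 kcal/mol at B3LYP-D3(BJ)/def2-SVP, 21.7 kcal/mol at M06-2X/6-31G(d), 19.0 kcal/mol at ωB97X-D/def2-SVP, 23.4 kcal/mol at ωB97X-D/def2-TZVP and 24.6 kcal/mol at ωB97M-V/def2-TZVP.

Continuum media come last. With one, going from the gas phase to a conductor-like polarizable continuum model of toluene at B3LYP-D3(BJ)/def2-SVP, in electronic energy, raises the barrier, counted from the separated molecules, by 1.3 kcal/mol. With another, going from the gas phase to a conductor-like polarizable continuum model of acetonitrile at B3LYP-D3(BJ)/def2-SVP, in electronic energy, raises the barrier, counted from the separated molecules, by 2.3 kcal/mol.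

The step leads on to its products. It has a reaction energy that comes to -4.9 kcal/mol between the minima at the two ends of the path, in electronic energy at ωB97M-V/def2-TZVP//B3LYP-D3(BJ)/def2-SVP in the gas phase. The two sides show a reaction energy that comes to -3.9 kcal/mol between the separate, relaxed molecules of the two sides, in electronic energy at ωB97M-V/def2-TZVP//B3LYP-D3(BJ)/def2-SVP in the gas phase. The blind forecast of -4.0 kcal/mol for the reaction energy in electronic energy between the separate, relaxed molecules of the two sides at ωB97M-V/def2-TZVP//B3LYP-D3(BJ)/def2-SVP in the gas phase turned out 0.1 kcal/mol too low, which counts as a hit.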